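`CC(C)(C)/[N:3]=[CH:9]/[N:2](C)[C:7](C)=O`

Start with the bonds that have to be made and broken, C7-N3 and C7-N2, and keep the drawing in front of you: `CC(C)(C)/[N:3]=[CH:9]/[N:2](C)[C:7](C)=O>>CC(C)(C)[N:3]([C:7](C)=O)/[CH:9]=[N:2]/C`. The step drawn here, read from left to right, is a 1,3-shift of an acyl group between the two nitrogens of an amidine. What do you have on the left? The reactant is a neutral open-chain molecule in which C9, carrying one hydrogen, stands between two nitrogens. N3 is the imine nitrogen: it bears a tert-butyl group and is drawn double to C9. N2 is joined to C9 by a single bond and bears a methyl group and the acetyl group, whose carbonyl carbon is C7. Besides N2, C7 carries its own methyl group and the carbonyl oxygen. Which bonds to C7 change? C7-N2 breaks, and C7-N3 forms. What happens in the link through C9? N2-C9 rises to a double bond, and C9-N3 drops to a single bond. What is new in the product? N3 now bears both the tert-butyl group and the acetyl group, and N2, with its methyl group, is the imine nitrogen. Gas phase, electronic energies, barriers from the reactant at its lowest located minimum; the geometries come from B3LYP-D3(BJ)/def2-SVP. This step's barrier reads 41.7 kcal/mol at M06-2X/def2-TZVP and 39.8 kcal/mol at ωB97M-V/def2-TZVP, a move by -1.9 kcal/mol. Eight of ten of the 76 steps of its class computed alike show a move between -2.2 kcal/mol and -1.3 kcal/mol, with a median of -1.8 kcal/mol: this step lies inside that span. For a next step of this class computed alike, add the class's median to its barrier at M06-2X/def2-TZVP and allow 0.5 kcal/mol either way for the barrier at ωB97M-V/def2-TZVP: of the steps counted, eight of ten or more bear that out. Taken as it is, this step's barrier at M06-2X/def2-TZVP misses the one at ωB97M-V/def2-TZVP by 1.9 kcal/mol; with the median added the sum reads 39.9 kcal/mol and misses by 0.1 kcal/mol: within the allowance. This step is itself among the 76 steps counted.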